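`[H]/[N:9]=[CH:7]/[O:2][C:6](=C)N`

Let us begin with what stands around the reacting atoms as drawn. C6 carries an amino group and a methylene end joined to it by a double bond, and its third neighbour is O2. O2 leads on to C7, which bears one hydrogen and a double bond to N9. N9 carries one hydrogen of its own. The whole step on the board is `[H]/[N:9]=[CH:7]/[O:2][C:6](=C)N>>C=[C:6](N)[NH:9][CH:7]=[O:2]`. On the right side the amino group and the methylene end still stand on C6, but the neighbour of C6 is now N9, and C7 bears O2 by a double bond. So C6-N9 forms and C6-O2 breaks; C7-O2 rises to a double bond and C7-N9 drops to a single bond. O2 and N9 are the two ends of a unit joined through C7, and C6 moves from one end of that unit to the other. At the transition state the reacting atoms form a ring of four atoms: C6, O2, C7 and N9.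

What would someone with only these drawings say? The forecaster reasoned that a shift through such a four-membered arrangement would be electronically disfavoured. It expected the barrier to carry that penalty. The forecaster assumed that C6 could accept the lone pair of N9 by giving up its double bond to the methylene carbon for a time. It thought that C7 could stabilise the negative charge developing on O2. The forecaster reasoned that the N9 lone pair would engage C6 first. It expected C6-O2 to stretch and release only then. It concluded that the path would run in two stages, with bond making ahead of bond breaking. The forecaster argued that a considerably stabler product would keep the transition state from sitting late. It reasoned that the demands of the four-membered ring would keep it from sitting very early. It concluded that the transition state would be central.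

Now we walk the path from the reactant end to the product end. For all that comes, energies are given in electronic energy at B3LYP-D3(BJ)/def2-SVP in the gas phase, unless something else is named, and a barrier is counted from the minimum at the reactant end of the path. Bond orders are Wiberg bond orders in the IAO basis. Our eyes stay on C6 and the two atoms competing for it, O2 and N9, and we write their two distances side by side on the board as we go. 24% into the stretch of the path in which the bonds change, the electronic energy at B3LYP-D3(BJ)/def2-SVP in the gas phase stands at 38.2 kcal/mol above the minimum at the reactant end of the path; C6-N9 is 2.27 Å long (bond order 0.12), C6-O2 is 1.79 Å long (0.60).

Where on the path does the summit come? The transition state comes at 40% of the stretch of the path in which the bonds change. For the placing of the saddle point, the blind forecast that the transition state would be central holds: judged by how far the bond changes have come, the transition state is central. And how high is that summit? The calculation gives a barrier of 45.4 kcal/mol in electronic energy above the minimum at the reactant end of the path at B3LYP-D3(BJ)/def2-SVP in the gas phase. Beside it stands a barrier of 46.3 kcal/mol in electronic energy above the minimum at the reactant end of the path at ωB97M-V/def2-TZVP//B3LYP-D3(BJ)/def2-SVP in the gas phase. The blind forecast of 42.0 kcal/mol for the barrier in electronic energy above the minimum at the reactant end of the path at B3LYP-D3(BJ)/def2-SVP in the gas phase was 3.4 kcal/mol too low.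

Do the two bonds at C6 change together or one after the other? At the transition state, C6-O2 is further along than C6-N9. C6-O2 is half changed at 32% of the stretch of the path in which the bonds change, and C6-N9 is half changed at 54% of that stretch. The sequence at C6: the blind forecast that C6-N9 would change before C6-O2 along the path does not hold: along the path C6-N9 lags behind C6-O2. The forecast that the path would run in two stages does not hold: the path runs in one stage.

Now we go past the top and ask once more what stands around C6. 98% into the stretch of the path in which the bonds change, the electronic energy at B3LYP-D3(BJ)/def2-SVP in the gas phase stands at 3.3 kcal/mol below the minimum at the reactant end of the path; C6-N9 is 1.46 Å long (bond order 0.94), C6-O2 is 2.47 Å long (0.01). At 98% of that stretch the path is not yet at its end: the energy there lies 18.5 kcal/mol above the minimum at the product end of the path. The whole step has a reaction energy of -21.8 kcal/mol in electronic energy between the minima at the two ends of the path at B3LYP-D3(BJ)/def2-SVP in the gas phase.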